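Look at `C[c:5]1[n:2][n:6](-c2cc(F)cc(F)c2)[c:4](=O)[o:7]1>>C[C:5]#[N+:2][N-:6]c1cc(F)cc(F)c1.O=[C:4]=[O:7]`: which bonds have to be made, and which broken? C5-O7 and N6-C4 have to break, and you need to make no new bond between atoms that stand apart in the reactant.

So what holds what in the starting ring? Read `C[c:5]1[n:2][n:6](-c2cc(F)cc(F)c2)[c:4](=O)[o:7]1` round the ring: C5, N2, N6, C4, O7, and back to C5, which gives a five-membered ring. C5 carries the methyl group. N2 carries no substituent. N6 carries the aryl ring with its two fluorines, each meta to the point of attachment. C4 carries a carbonyl oxygen outside the ring, and O7 is the ring oxygen that joins C4 to C5.

Now cut the two bonds with your pencil. What falls away? C4 leaves with its carbonyl oxygen and with O7, and that fragment is `O=[C:4]=[O:7]`, carbon dioxide. C4-O7 rises to a double bond there, so C4 ends with two double bonds to oxygen. And what remains? You are left with `C[C:5]#[N+:2][N-:6]c1cc(F)cc(F)c1`, an open chain of C5, N2 and N6. C5 keeps the methyl group, N6 keeps the aryl ring, and C5-N2 is drawn as a triple bond. The formal charges stand on the two nitrogens, plus on N2 and minus on N6.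

So one molecule goes in, two come out, and the five-membered ring is gone. The aryl ring and the methyl group pass through unchanged as drawn. C5-O7 and N6-C4 both break in the same step, over one saddle point. How high is that saddle point?

Each number in a solvent rests on single points at the gas-phase geometries, in electronic energy at B3LYP-D3(BJ)/def2-SVP, and is set against the gas phase; the barrier is counted from the minimum at the reactant end of the path; up to 0.5 kcal/mol counts as about the same. For this loss of carbon dioxide the calculation gives a barrier of 53.6 kcal/mol in the gas phase. Acetonitrile lowers the barrier by 4.2 kcal/mol in the conductor-like model and lowers it by 4.1 kcal/mol in SMD. Toluene lowers the barrier by 2.2 kcal/mol in the conductor-like model and lowers it by 2.1 kcal/mol in SMD. In the conductor-like model the barrier comes out 2.0 kcal/mol lower in acetonitrile than in toluene. The charges are IAO charges. The labelled atoms are the ring atoms of the reactant as drawn, C5, N2, N6, C4 and O7, and at them C5-O7 and N6-C4 break, C4-O7 rises to a double bond and C5-N2 stands as the triple bond of the product. The labelled atoms bear about as much charge, whatever its sign, at the transition state as at the reactant end of the path. In every 100 steps computed alike whose labelled atoms bear about as much charge, signs aside, at the transition state, acetonitrile in the conductor-like model lowers the barrier in 46, raises it in 18 and leaves it about the same in 36: this step belongs to the 46 with the lower barrier; in SMD acetonitrile lowers this step's barrier.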